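`C[C:7](C)([S@+:4](c1ccc(Br)cc1)[CH2-:2])[CH3:5]`

The bond to be made, H5-C2, and the bonds to be broken, H5-C5 and C7-S4, stand in the reaction as drawn: `C[C:7](C)([S@+:4](c1ccc(Br)cc1)[CH2-:2])[CH3:5]>>Brc1ccc([S:4][CH3:2])cc1.C[C:7](C)=[CH2:5]`. The step drawn here, read from left to right, is an alpha',beta elimination of a free sulfonium ylide over five centres, the ylide carbon taking the beta hydrogen, giving an alkene and a sulfide. The reactant `[CH2-:2][S@@+:4](c1ccc(Br)cc1)[C:7](C)(C)[CH3:5]` is a sulfonium ylide. Its sulfur, S4, carries a formal positive charge and three carbon substituents: the methylene carbon C2, which bears a formal negative charge and two hydrogens; the tert-butyl carbon C7; and a para-bromophenyl ring. C7 holds two methyl groups and a further methyl carbon, C5, and H5 is one of the three hydrogens on C5. H5 passes from C5 to C2, which becomes a methyl carbon on sulfur. C7 leaves S4, and neither S4 nor C2 carries a formal charge in the products. C5-C7 rises to a double bond. One product is the neutral sulfide `[CH3:2][S:4]c1ccc(Br)cc1`, in which S4 remains joined to C2. The other is the alkene `[CH2:5]=[C:7](C)C`, with C5 as its methylene end and the two methyl groups on C7. Barriers are told in electronic energy, at B3LYP-D3(BJ)/def2-SVP; barriers are heights above the reactant at its lowest located minimum; every structure stays as optimised in the gas phase; a solvent model changes the energy alone. For this step a barrier of 9.4 kcal/mol in the gas phase stands beside one of 10.6 kcal/mol in a conductor-like polarizable continuum model of acetonitrile: the change of medium shifts the barrier by +1.2 kcal/mol. With 62 steps of this class counted, the median of the shifts is +1.2 kcal/mol, and +0.3 kcal/mol to +2.2 kcal/mol is the span of eight in ten; this step belongs to those counted and lies within that span. With a further step of the class in view, its barrier in the gas phase plus 1.2 kcal/mol stands for the one in the conductor-like model of acetonitrile, plus or minus 1.0 kcal/mol, the span's greatest distance from the median; the margin is as wide as the shift scatters in the class and says nothing of a model's accuracy; the margin of this class is larger than half of its median shift (1.0 kcal/mol against 1.2 kcal/mol): in eight of ten counted steps the barrier shifts the same way, by +0.3 kcal/mol at one end and +2.2 kcal/mol at the other, so the class gives the direction and not the size. For the step at hand, 9.4 kcal/mol plus 1.2 kcal/mol gives 10.6 kcal/mol, the very value computed in the conductor-like model of acetonitrile, to the tenth; with nothing added the gap would be 1.2 kcal/mol. This step's gas-phase barrier is better taken from ωB97M-V/def2-TZVP, which on the same geometries gives 19.1 kcal/mol.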